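What is actually on the page? The step is drawn as `C[C@@H:5]1[N:9]=[N:3][CH2:7][CH:2]=[C:8]1C(F)(F)F>>C/[CH:5]=[C:8](\C(F)(F)F)[CH:2]=[CH2:7].[N:9]#[N:3]`. In the ring on the left, C5 carries a methyl group and is bonded to N9, and its neighbour C8 carries the trifluoromethyl group. C8 is doubly bonded to C2, C2 is bonded to the methylene carbon C7, and C7 is bonded to N3. N3 and N9 share a double bond, and the ring as drawn has six atoms.

What has to change? C5-N9 and C7-N3 break, and the two nitrogens leave as dinitrogen, where N3-N9 ends as a triple bond. C5-C8 and C2-C7 each rise to a double bond, while C8-C2 drops to a single bond. As drawn, from left to right, this step is a retro-Diels-Alder loss of dinitrogen from a 3,6-dihydropyridazine to a diene.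

A careful reader now asks what any barrier for this step is worth, since a barrier is always a barrier at some level. So the first thing to establish is where the structures came from. The saddle point and the minima on both sides were optimised at B3LYP-D3(BJ)/def2-SVP, and every other level is a single point on those structures. Two questions stay open. How far does each other level stand from that one, and how high is the barrier at each? One convention has to be settled before any energy: what follows is electronic energy at B3LYP-D3(BJ)/def2-SVP in the gas phase wherever nothing else is named, with each barrier counted from the reactant at its lowest located minimum.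

Take first the two other levels whose names begin as the geometry's own does. For the first of them, going from B3LYP-D3(BJ)/def2-SVP to B3LYP/6-31G(d)//B3LYP-D3(BJ)/def2-SVP, in electronic energy in the gas phase, moves the barrier, counted from the reactant at its lowest located minimum, by 0.6 kcal/mol, which counts as about the same. For the second, going from B3LYP-D3(BJ)/def2-SVP to B3LYP-D3(BJ)/def2-TZVP//B3LYP-D3(BJ)/def2-SVP, in electronic energy in the gas phase, lowers the barrier, counted from the reactant at its lowest located minimum, by 1.4 kcal/mol. And the levels with other functional names? Here, going from B3LYP-D3(BJ)/def2-SVP to M06-2X/def2-TZVP//B3LYP-D3(BJ)/def2-SVP, in electronic energy in the gas phase, raises the barrier, counted from the reactant at its lowest located minimum, by 1.6 kcal/mol. With the next name, going from B3LYP-D3(BJ)/def2-SVP to PBE0-D3(BJ)/def2-TZVP//B3LYP-D3(BJ)/def2-SVP, in electronic energy in the gas phase, raises the barrier, counted from the reactant at its lowest located minimum, by 2.3 kcal/mol. Finally, going from B3LYP-D3(BJ)/def2-SVP to ωB97M-V/def2-TZVP//B3LYP-D3(BJ)/def2-SVP, in electronic energy in the gas phase, raises the barrier, counted from the reactant at its lowest located minimum, by 2.8 kcal/mol.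

Shifts alone leave the heights open. What are the barriers themselves? Keeping the structures of the saddle point and of the minima on both sides as B3LYP-D3(BJ)/def2-SVP gave them, the barrier in electronic energy above the reactant at its lowest located minimum in the gas phase is 8.7 kcal/mol at B3LYP-D3(BJ)/def2-SVP, 8.1 kcal/mol at B3LYP/6-31G(d), 7.3 kcal/mol at B3LYP-D3(BJ)/def2-TZVP, 10.3 kcal/mol at M06-2X/def2-TZVP, 11.0 kcal/mol at PBE0-D3(BJ)/def2-TZVP and 11.5 kcal/mol at ωB97M-V/def2-TZVP.

One quantity remains to be checked, the energy between the two sides of the step, with the ring on one side and the diene and dinitrogen on the other. The calculation starts from a reaction energy in electronic energy between the separate, relaxed molecules of the two sides at B3LYP-D3(BJ)/def2-SVP in the gas phase that comes to -28.1 kcal/mol. Beside it stands a reaction energy in electronic energy between the separate, relaxed molecules of the two sides at B3LYP/6-31G(d)//B3LYP-D3(BJ)/def2-SVP in the gas phase that comes to -31.4 kcal/mol. The next entry is a reaction energy in electronic energy between the separate, relaxed molecules of the two sides at B3LYP-D3(BJ)/def2-TZVP//B3LYP-D3(BJ)/def2-SVP in the gas phase that comes to -33.9 kcal/mol. Then comes a reaction energy in electronic energy between the separate, relaxed molecules of the two sides at M06-2X/def2-TZVP//B3LYP-D3(BJ)/def2-SVP in the gas phase that comes to -34.5 kcal/mol. After that stands a reaction energy in electronic energy between the separate, relaxed molecules of the two sides at PBE0-D3(BJ)/def2-TZVP//B3LYP-D3(BJ)/def2-SVP in the gas phase that comes to -24.6 kcal/mol. The sequence closes with a reaction energy in electronic energy between the separate, relaxed molecules of the two sides at ωB97M-V/def2-TZVP//B3LYP-D3(BJ)/def2-SVP in the gas phase that comes to -33.2 kcal/mol.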